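Notes to self on this step: `c1(/[CH:8]=[CH:2]/C(=O)c2ccc(OC)cc2O)ccc(Cl)s1.[CH:1]1=[CH:6]C[CH:9]=[CH:3]1.c1(NC(=S)Nc2cc(cc(c2)C(F)(F)F)C(F)(F)F)cc(C(F)(F)F)cc(c1)C(F)(F)F>>O(C)c1cc(c(cc1)C([C@@H:2]1[C@H:8]([C@@H:6]2[CH:1]=[CH:3][C@H:9]1C2)c1sc(cc1)Cl)=O)O.C(F)(F)(F)c1cc(C(F)(F)F)cc(NC(Nc2cc(cc(c2)C(F)(F)F)C(F)(F)F)=S)c1`.

The forecaster thought of one uneven event, with the cyclopentadiene adding across the alkene of the substrate while the diaryl thiourea would only pull on the ketone oxygen. The forecaster was given the drawings, the changing bonds, the method and the questions, but no number. The forecaster reasoned that the ortho hydroxyl group would polarize the ketone as well. The forecaster argued that this polarization would make C8 the electrophilic end of the alkene. The forecaster expected the lowest empty orbital to have its largest coefficient at C8, so C6 should attack there first. The forecaster pictured C2 as enolate-like and bonding to C9 late. The forecaster judged that the chlorothienyl group on C8 would temper this unevenness and that it should not reverse it. The forecaster expected C8-C6 to be fairly advanced at the transition state and C2-C9 to be much longer.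

On the energy, the forecaster reasoned that the reaction would cost the conjugation between the thienyl ring, the alkene and the carbonyl, and that this would raise the barrier. The forecaster argued that the pull of the thiourea on the ketone would lower the barrier again. The forecaster thought that the thiourea would also stabilize the developing enolate.

In kind, the step is a Diels-Alder reaction of an unsaturated carbonyl compound with a thiourea beside it.

In the drawn product C8-C6 and C2-C9 are new bonds, C2-C8 drops to a single bond, and C1-C3 becomes a double bond. C6-C1 and C3-C9 drop to single bonds as well.

The neural network potential OrbMol v2 supplied both geometries and energies. The potential mimics ωB97M-V with def2-TZVPD. A small network trained on related steps at the potential's target DFT level corrected both geometries and energies. On energies, barriers are counted from the starting minimum, in gas-phase electronic energy; in that minimum the molecules lie together as a single complex.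

Begin with the bond at the carbon carrying the thienyl ring. The saddle point has a C8-C6 distance of 2.08 Å in the transition structure; the forecast of 2.09 Å for C8-C6 was 0.01 Å too long. Now the other new bond. The computed structure has a C2-C9 distance of 2.35 Å in the transition structure; the guess of 2.62 Å for C2-C9 lay 0.27 Å too long. Next come C8-C6 at 1.56 Å at the product end of the path and C2-C9 at 1.57 Å at the path's product end.

Bond orders now. The bond orders are Wiberg's, computed with GFN2-xTB. The saddle point shows C8-C6 with a bond order of 0.39 at the saddle point beside C2-C9 with a bond order of 0.23. The former alkene bond appears as C2-C8 with a bond order of 1.38. The diene part shows C6-C1 with a bond order of 1.41, C1-C3 with a bond order of 1.40 and C3-C9 with a bond order of 1.49.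

Energies last. This step carries a reaction energy that comes to -20.0 kcal/mol from start to end of the path, where the products stay together as one complex. Its climb comes to a barrier of 19.1 kcal/mol; the blind forecast of 14.0 kcal/mol for the barrier proved 5.1 kcal/mol too low. Only one starting arrangement and conformer of the partners was followed. The carbonyl group on the alkene lies under the diene (endo), and the other approach is not told here.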